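Which bonds change in the step `[CH3:5][OH:6].Fc1cccc(C[CH:2]=[O:1])c1>>[CH2:5]=[O:6].Fc1cccc(C[CH2:2][OH:1])c1`, and what barrier does the calculation give for it?

The left side holds two molecules. In methanol, `[CH3:5][OH:6]`, C5 bears three hydrogens, one of them H5, and a hydroxyl group made up of O6 and H6. In the aldehyde `Fc1cccc(C[CH:2]=[O:1])c1`, C2 bears one hydrogen, a doubly bonded oxygen O1 and a methylene group; that methylene group joins C2 to a benzene ring, which carries a fluorine atom meta to the link. As drawn, from left to right, this step is an uncatalysed transfer of two hydrogens from an alcohol to a carbonyl group.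

The reacting atoms are C5 and O6 of the alcohol and C2 and O1 of the aldehyde. The methylene carbon, the ring atoms and the fluorine atom stand outside this set. Hydrogen H5 passes from carbon to carbon: H5-C5 breaks and H5-C2 forms. Hydrogen H6 passes from oxygen to oxygen: O6-H6 breaks and H6-O1 forms. In the same step C5-O6 rises to a double bond and C2-O1 drops to a single bond.

The products are formaldehyde, `[CH2:5]=[O:6]`, in which C5 keeps two hydrogens and is now doubly bonded to O6, and the alcohol `[OH:1][CH2:2]Cc1cccc(F)c1`, in which C2 now bears the former H5 beside its original hydrogen and O1 bears the former H6 as a new hydroxyl group.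

Electronic energies in the gas phase, barriers from the separated molecules; both levels on geometries from B3LYP-D3(BJ)/def2-SVP. This step's barrier reads 25.2 kcal/mol at B3LYP/def2-SVP and 21.0 kcal/mol at B3LYP-D3(BJ)/def2-SVP, a move by -4.2 kcal/mol. Over 38 steps of the class, computed alike, that change has a median of -4.9 kcal/mol; its middle eight tenths run from -7.0 kcal/mol to -4.0 kcal/mol: this step lies inside that span. What to allow for on a next step of this class computed alike: 2.1 kcal/mol around the barrier at B3LYP/def2-SVP with the class's median added, as in eight of ten or more of these steps. Tried on this step: 20.3 kcal/mol expected, 21.0 kcal/mol found at B3LYP-D3(BJ)/def2-SVP: off by 0.7 kcal/mol, inside the allowance. On the same geometries the more reliable ωB97M-V/def2-TZVP gives this step a barrier of 29.7 kcal/mol.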